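`CS[C:7](=[S:3])[O:9][C@@H:5](CC#N)[CH3:4]`

Look at carbon C7 in the starting material: it carries a methylthio group, a double bond to sulfur S3 and a single bond to oxygen O9, and O9 leads on to the secondary carbon C5, which bears one hydrogen, a cyanomethyl group and the methyl carbon C4. The whole step as drawn is `CS[C:7](=[S:3])[O:9][C@@H:5](CC#N)[CH3:4]>>CS[C:7]([SH:3])=[O:9].N#CC[CH:5]=[CH2:4]`. The step drawn here, read from left to right, is a Chugaev elimination.

The starting material is `CS[C:7](=[S:3])[O:9][C@H:5]([CH3:4])CC#N`, one molecule with a stereocentre at C5, and the right-hand side shows two molecules, `CS[C:7](=[O:9])[SH:3]` and `[CH2:4]=[CH:5]CC#N`. The atom to track is H4, one of the three hydrogens on the methyl carbon C4. The H4-C4 bond breaks and the H4-S3 bond forms. The C5-O9 bond breaks as well, and this is the bond that separates the two fragments. C4-C5 rises to a double bond. O9-C7 rises to a double bond. C7-S3 drops to a single bond. At the saddle point, S3, C7, O9, C5, C4 and H4 form a ring of six atoms.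

In the nitrile product, C4 is now a methylene end with two hydrogens, and C5 is an alkene carbon bearing one hydrogen and the cyanomethyl group. The cyano group stands on the carbon next to C5, and none of its bonds changes. In the sulfur product, C7 bears a carbonyl oxygen, O9, the sulfur S3 with the former H4 on it, and the methylthio group, whose bonds also stay as drawn.

Barriers from the reactant at its lowest located minimum, in electronic energy, in the gas phase, on geometries optimised at B3LYP-D3(BJ)/def2-SVP. This step's barrier reads 39.7 kcal/mol at B3LYP-D3(BJ)/def2-SVP and 46.0 kcal/mol at ωB97M-V/def2-TZVP, a move by +6.3 kcal/mol. The 105 steps of its class computed alike show +6.2 kcal/mol in the median for that change, eight of ten between +5.3 kcal/mol and +7.5 kcal/mol: this step lies inside that span. The barrier at B3LYP-D3(BJ)/def2-SVP with the class's median added came within 1.3 kcal/mol of the barrier at ωB97M-V/def2-TZVP in eight of ten or more of these steps: allow for as much on a next step of the class. For this step too the sum came within the allowance: 45.9 kcal/mol, 0.1 kcal/mol from its barrier at ωB97M-V/def2-TZVP; with nothing added the two barriers lie 6.3 kcal/mol apart; this step is itself among the 105 steps counted.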